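In `[N-:8]=[N+:1]=[O:7].CC(=O)C1=CC(=O)[CH:3]=[CH:6]C1=O>>CC(=O)C1=CC(=O)[C@H:3]2[N:8]=[N:1][O:7][C@H:6]2C1=O`, the reacting carbons C3 and C6 each carry one hydrogen and each stand next to a ring carbonyl group. As drawn, from left to right, this step is a 1,3-dipolar cycloaddition of nitrous oxide to an alkene. The alkene partner is an acetyl-substituted benzoquinone, a six-membered ring with two ring carbonyl groups. C3 and C6 form one of its two ring double bonds. The other joins a carbon bearing the acetyl group to a carbon bearing hydrogen. The acetyl-bearing carbon is bonded to the carbonyl carbon next to C6, and this places the acetyl group on the C6 side of the ring. The other partner is a chain of three atoms, N8, N1 and O7, drawn with a negative charge on N8 and a positive charge on N1. The new bond O7-C6 forms at one alkene carbon, and the new bond N8-C3 forms at the other. C6-C3 drops to a single bond, and O7-N1 drops to a single bond. The product carries a new five-membered ring, fused to the six-membered ring at C3 and C6. C3 now bears nitrogen and C6 bears oxygen, and the drawn formal charges are gone. On geometries from B3LYP-D3(BJ)/def2-SVP throughout: electronic energies in the gas phase, with barriers from the separated molecules. -3.4 kcal/mol: by so much this step's barrier moves from M06-2X/def2-TZVP, 33.0 kcal/mol, to ωB97M-V/def2-TZVP, 29.6 kcal/mol. Over 79 steps of the class, computed alike, that change has a median of -3.1 kcal/mol; its middle eight tenths run from -3.5 kcal/mol to -2.7 kcal/mol: this step lies inside that span. What carries over to a next step computed alike is the barrier at M06-2X/def2-TZVP plus the class's median, with an allowance of 0.4 kcal/mol, as an estimate of the barrier at ωB97M-V/def2-TZVP: of the steps counted, eight of ten or more bear that out. Taken as it is, this step's barrier at M06-2X/def2-TZVP misses the one at ωB97M-V/def2-TZVP by 3.4 kcal/mol; the class's median added gives a sum of 29.9 kcal/mol, 0.3 kcal/mol away: within the allowance. This step is one of the 79 steps counted.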